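Look at the two partners on the board, `C[C:9]#[N:7]` and `C=[CH:1][CH:4](C)[OH:2]`. In the one with the cyano group, C9 carries a methyl group and a triple bond to N7. In the alcohol, C4 carries a methyl group, a hydrogen and the hydroxyl oxygen O2, and it is joined to C1, the inner carbon of a vinyl group. H2 is the hydroxyl hydrogen on O2. What becomes of all this? The change as drawn is `C[C:9]#[N:7].C=[CH:1][CH:4](C)[OH:2]>>C[CH:4]=[O:2].C=[CH:1]/[C:9](C)=[N:7]\[H]`.

What forms? C9-C1 and N7-H2. What breaks? C1-C4 and H2-O2. C4 keeps its methyl group and its hydrogen, and C4-O2 gains double-bond character. C9-N7 is drawn triple on the left and double on the right. Now go round the reacting atoms, from C9 to N7, H2, O2, C4, C1 and back to C9, and you have counted a ring of six atoms at the transition state. The vinyl group moves from C4 to C9, and the hydroxyl hydrogen moves from O2 to N7.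

Three questions are open. Where on the path does the transition state lie? How high is it? And do the bonds change together or one after the other?

For everything that follows, barriers are counted from the complex of the two partners; unless something else is named they are given in electronic energy, in the gas phase, at B3LYP-D3(BJ)/def2-SVP. As for the bonds, bond orders are Wiberg bond orders in the IAO basis and charges are IAO charges.

Let us walk along the path. Look at the gap between C9 and C1, and at where H2 stands between O2 and N7. At 1% of the stretch of the path in which the bonds change the electronic energy at B3LYP-D3(BJ)/def2-SVP in the gas phase is 17.7 kcal/mol above the complex of the two partners, with C9-C1 at 2.41 Å (bond order 0.06), N7-H2 at 1.69 Å (0.12), C1-C4 at 1.53 Å (0.97), H2-O2 at 0.98 Å (0.75).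

So where is the transition state? The transition state comes at 50% of the stretch of the path in which the bonds change, and judged by how far the bond changes have come, the transition state is central. How high is it? The climb to this saddle point is a barrier of 57.9 kcal/mol in electronic energy above the complex of the two partners at B3LYP-D3(BJ)/def2-SVP in the gas phase. Beside it stands a barrier of 69.0 kcal/mol in electronic energy above the complex of the two partners at ωB97M-V/def2-TZVP//B3LYP-D3(BJ)/def2-SVP in the gas phase.

Now take the two carbon-carbon bonds, the new one and the old one. Which of them moves sooner? Along the path C9-C1 changes before C1-C4. You can put places on that: C9-C1 reaches half of its change at 41% of the stretch of the path in which the bonds change, and C1-C4 reaches half of its change at 57% of that stretch. What about the saddle point itself? At the transition state, C9-C1 is further along than C1-C4. Does the path break up into separate stages? The path runs in one stage.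

Go on past the transition state and look again at the same four bonds. What has become of the link between C1 and C4, and where does H2 stand now? At 75% of the stretch of the path in which the bonds change the electronic energy at B3LYP-D3(BJ)/def2-SVP in the gas phase is 37.2 kcal/mol above the complex of the two partners, with C9-C1 at 1.54 Å (bond order 0.94), N7-H2 at 1.03 Å (0.81), C1-C4 at 2.11 Å (0.18), H2-O2 at 1.64 Å (0.10). At 75% of that stretch the path is not yet at its end: the energy there lies 33.6 kcal/mol above the minimum at the product end of the path. The whole step carries a reaction energy in electronic energy between the minima at the two ends of the path at B3LYP-D3(BJ)/def2-SVP in the gas phase that comes to 3.6 kcal/mol.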